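What happens on the way when these two molecules join into one ring?

Let us start with the ring of atoms in which the bonds change, and for that we need the reaction as drawn: `COC(=O)[C:2]#[N+:6][N-:7]C.C1CC1[C:8]#[CH:5]>>COC(=O)[c:2]1[n:6][n:7](C)[cH:5][c:8]1C1CC1`. The reacting atoms form a ring of five: C2, N6 and N7 come from one molecule, C5 and C8 from the other. The step drawn here, read from left to right, is a 1,3-dipolar cycloaddition of a nitrile imine to an alkyne.

Take the left side slowly, atom by atom. In `COC(=O)[C:2]#[N+:6][N-:7]C`, C2 carries the ester group and is joined to N6 by a triple bond; N6 bears a formal positive charge, N7 a formal negative charge, and N7 also carries a methyl group. In `C1CC1[C:8]#[CH:5]`, a triple bond joins C8 and C5; C8 carries the cyclopropyl ring and C5 its hydrogen. So C2, N6 and N7 make a chain of three atoms, C8 and C5 make a pair, and the two ends of the chain, C2 and N7, are the atoms that take up the pair.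

Now the right side, `COC(=O)[c:2]1[n:6][n:7](C)[cH:5][c:8]1C1CC1`. Two new bonds stand there, C2-C8 and N7-C5, and they close the ring. The bonds C2-N6, N6-N7 and C8-C5 are all part of that ring, and the drawing has no formal charges on it. Each group stays on its atom: the ester group on C2, the methyl group on N7, the cyclopropyl ring on C8, the hydrogen on C5.

So much can be read from the drawing; the rest needs the calculation. Unless something else is named, an energy here is an electronic energy at B3LYP-D3(BJ)/def2-SVP in the gas phase and a barrier is counted from the complex of the two partners. Also, by bond order is meant the Wiberg bond order in the IAO basis.

Take the pairs C2-C8 and N7-C5 at a point near the start of the stretch. 3% of the way along the stretch of the path in which the bonds change, the electronic energy at B3LYP-D3(BJ)/def2-SVP in the gas phase lies 7.4 kcal/mol above the complex of the two partners; C2-C8 measures 2.61 Å (bond order 0.08), N7-C5 measures 2.57 Å (0.08).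

How high is the climb to the transition state? The calculation gives a 9.9 kcal/mol barrier at B3LYP-D3(BJ)/def2-SVP in the gas phase, in electronic energy, above the complex of the two partners. Beside it stands a 12.5 kcal/mol barrier at ωB97M-V/def2-TZVP//B3LYP-D3(BJ)/def2-SVP in the gas phase, in electronic energy, above the complex of the two partners.

Where on the path does that transition state lie? The transition state lies at 22% of the stretch of the path in which the bonds change.

How far have the two forming bonds changed there? At the transition state the two forming bonds stand, on average, at 16% of their change in bond order; under 40% counts as early and over 60% as late, so it is early; the per cent of the stretch measures something else, the place on the way. The path has a single stage.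

Then turn to C2-C8 and N7-C5 once more, at a point near the other end of the stretch. 98% of the way along the stretch of the path in which the bonds change, the electronic energy at B3LYP-D3(BJ)/def2-SVP in the gas phase lies 81.3 kcal/mol below the complex of the two partners; C2-C8 measures 1.50 Å (bond order 1.19), N7-C5 measures 1.45 Å (1.17). The path goes on beyond the point at 98% of that stretch: the energy there is still 25.3 kcal/mol above the minimum at the product end of the path. The step as a whole comes to a reaction energy of -106.6 kcal/mol at B3LYP-D3(BJ)/def2-SVP in the gas phase, in electronic energy, between the minima at the two ends of the path.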